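Which bonds have to be made and broken in `C[C:8](O)=[O:6].O1[CH2:2][CH:7]1[CH3:3]>>C[C:8](O)([OH:6])[CH2:2]O[CH:7]=[CH2:3]`?

A carbon-carbon bond forms, a hydrogen-oxygen bond forms, a carbon-carbon bond breaks, a carbon-hydrogen bond breaks, a carbon-carbon single bond becomes a double bond and a carbon-oxygen double bond becomes a single bond: this step and the other members of its class, steps that start from two molecules, taken from a public data set and computed anew, share this pattern of bonds. In the steps of one class the same bonds change and the same ones share an atom; the members have at most 10 non-hydrogen atoms.

Let us put labels on that. Two bonds are made, C2-C8 and H3-O6, and two are broken, C7-C2 and C3-H3. In addition, C7-C3 rises to a double bond and C8-O6 drops to a single bond.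

Now look at the molecules that carry these atoms. The one with C8 is acetic acid: C8 is its carboxyl carbon, and it bears a methyl group, a hydroxyl group and O6, joined through a double bond. The other is propylene oxide, whose ring of three atoms consists of an oxygen, C2 and C7. C2 is the ring's methylene carbon. C7 bears one hydrogen and the methyl carbon C3, and H3 is one of the three hydrogens on C3. C7-C2 is a ring bond, so the ring opens. At the saddle point, the reacting atoms C8, C2, C7, C3, H3 and O6 form a ring of six atoms.

The product has two new features. C8 now bears two hydroxyl groups, one of them made of O6 and H3, along with its methyl group and C2. The former ring oxygen is now an ether oxygen linking C2 to a vinyl group, made of C7 and C3.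

Measured from the separated molecules, the two barriers share one level, B3LYP-D3(BJ)/def2-SVP, which also gave geometries and harmonic frequencies; each gas counts as ideal, 1 atm, 298.15 K; in this class two molecules meet at the saddle point. To reach a free energy of activation the electronic barrier is corrected for zero-point energy, for thermal enthalpy and, through minus the temperature times its change, for entropy. This step has an electronic barrier of 65.3 kcal/mol; in free energy it stands at 75.9 kcal/mol: a correction of +10.6 kcal/mol. At the saddle point the two partners travel and tumble as one body; the free motion that is lost shows in the entropy term, +13.8 kcal/mol by itself. Counted over 48 of the class's steps, the correction has a median of +10.3 kcal/mol; the middle four fifths reach from +8.5 kcal/mol to +12.5 kcal/mol; the step told here lies inside that range. For a further step of the class: its electronic barrier plus 10.3 kcal/mol, margin 2.2 kcal/mol: enough in at least four of five counted steps. Here: 75.6 kcal/mol by the sum, 75.9 kcal/mol by the calculation: 0.3 kcal/mol apart, inside the margin.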